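`C[C:3]1(C)[O:9][CH:2]=[C:7]1C#N>>C[C:3](C)=[C:7](C#N)[CH:2]=[O:9]` and `C[C:3]1(C)[O:9][CH:2]=[C:7]1F>>C[C:3](C)=[C:7](F)[CH:2]=[O:9]`. The two reactions shown share their class: either one, taken from left to right as drawn, is a four-electron ring opening of a 2H-oxete.

One change separates the two structures: where the cyano member carries a cyano group on C7, the fluoro member carries a fluorine atom. The rest of this note goes for both members. Left-hand side: a four-membered ring of C3, O9, C2 and C7. Right-hand side: no ring, an open chain ending in an aldehyde. Bonds, as drawn: O9-C3 is lost. O9-C2 and C7-C3 are single on the left and double on the right; C2-C7 is double on the left and single on the right. Note for later: the changed group stands directly on C7 on both sides, and C7 is itself an atom whose bonds change, in C7-C3 and C2-C7.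

Which member has the lower, that is the more negative, reaction energy is said only for differences above 1.0 kcal/mol; either member's reaction energy is a difference between the reactant and the product, each at its lowest located minimum: right-hand side less left-hand side; what is compared throughout is the electronic reaction energy at B3LYP-D3(BJ)/def2-SVP; the structures of reactants and products were optimised once, in the gas phase, and both media use them. The cyano member's reaction energy in the gas phase amounts to -22.1 kcal/mol, the fluoro member's to -32.5 kcal/mol, so that the fluoro member lies 10.4 kcal/mol lower. In a conductor-like polarizable continuum model of toluene the cyano member shows a reaction energy of -22.3 kcal/mol, the fluoro member one of -32.7 kcal/mol; the two differ by 10.4 kcal/mol, with the fluoro member the lower. On paper, the fluoro member's reaction forwards and the cyano member's backwards add up to an exchange, whose energy is the fluoro member's reaction energy less the cyano member's. The shifts from the gas phase to the conductor-like model of toluene are -0.2 kcal/mol (the cyano member) and -0.2 kcal/mol (the fluoro member); the difference is -10.4 kcal/mol both times: unchanged to the tenth. From 264 reactions of this class 368 pairs were formed and counted: a reaction energy shifts by 0.5 kcal/mol in the median, a difference by 0.3 kcal/mol (sizes only); eight in ten differences change by 0.6 kcal/mol at most; for the 303 pairs that can be ranked in the gas phase, the ranking in the conductor-like model of toluene is the same in 295, reversed in none and too close to call in 8; this pair is part of that count. For one more pair from the class, no correction is applied: the difference in the gas phase is taken over in the conductor-like model of toluene, and eight times out of ten that misses by 0.6 kcal/mol or less; the ranking is kept in 295 of 303 ranked pairs; the 0.3 kcal/mol of a difference compares with 0.5 kcal/mol for a reaction energy on its own: larger, though not double; the counts compare one setting with the other and give no verdict on the continuum model. The rule holds exactly here: the difference is the same to the tenth at both settings; the ranking is the same both times: the fluoro member lies lower in the gas phase and in the conductor-like model of toluene.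

How often such an estimate holds was counted on some computed cases of the class; for further cases it may hold less often.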